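`C=[C:9]([O:5][C:6](=O)O)[N:10](C)N>>C[N:10](N)[C:6](=O)O.C=[C:9]=[O:5]` is the first reaction and `C[C:12](N)([OH:14])[CH2:2][C:4](O)=[O:3]>>C[C:12](N)=[O:14].O[C:4]([OH:3])=[CH2:2]` is the second reaction. Keep both drawings in view, labels included, while going through these notes.

Start with the first reaction. What goes in is an alkene with a methylene end, and all the groups hang on its other carbon, C9. C9 carries two heteroatoms, O5 on one side and N10 on the other. O5 is the link to C6, a carbonyl carbon that also bears a free hydroxyl group, and that whole oxygen arm is a carbonate group. N10 is a hydrazine nitrogen: besides C9 it bears a methyl group and a terminal amino group.

Now the changes. N10-C6 forms, a new bond between the hydrazine nitrogen and the carbonyl carbon. C6-O5 breaks, and the carbonate group loses its link to the alkene. N10-C9 breaks too, which takes the nitrogen off the alkene carbon. C9-O5 rises to a double bond. Read these four changes around the atoms and they close on themselves: N10, C6, O5 and C9 are the reacting atoms, and at the transition state they form a ring of four atoms.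

On the right-hand side, N10 bears the methyl group, the amino group and C6, and C6 keeps its carbonyl oxygen and its hydroxyl group. That unit is a carbamic acid. C9 keeps its methylene end and is double-bonded to O5 on the other side, which gives a ketene. The hydrogens sit on the methylene end, on the hydroxyl group of C6, on the methyl group and on the terminal amino group. They stay on those same atoms from start to end.

All barriers here stand at ωB97M-V/def2-TZVP on geometries from B3LYP-D3(BJ)/def2-SVP in the gas phase; each barrier is counted from the minimum at the reactant end of the path. Zero-point and thermal terms come from a frequency calculation at B3LYP-D3(BJ)/def2-SVP, at 298.15 K. From electronic energy to free energy, the first reaction's barrier in kcal/mol reads 28.6 (electronic energy), 27.4 (zero-point energy added), 27.0 (enthalpy), 29.2 (free energy, harmonic, 1 atm), 28.4 (free energy, low modes after Grimme, 1 M).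

The second reaction begins at C12, a carbon with four different groups on it: a methyl group, an amino group, the hydroxyl group of O14 and the methylene carbon C2. Along the chain, C2 is bonded to C4, the carbon of a carboxylic acid group. C4 bears the carbonyl oxygen O3 and a hydroxyl group. H14 is the hydrogen on O14.

O14-H14 breaks and O3-H14 forms: H14 passes from the hydroxyl group on C12 to the carbonyl oxygen of the acid. C12-C2 breaks, which cuts the chain. C12-O14 rises to a double bond. C2-C4 rises to a double bond, and C4-O3 drops to a single bond. Walk around H14, O14, C12, C2, C4 and O3 and you are back at H14: at the transition state these reacting atoms form a ring of six atoms.

The right-hand side shows acetamide, with C12 double-bonded to O14 and still bearing its methyl and amino groups. Beside it stands an alkene with C2 as its methylene end and two hydroxyl groups on C4, one of them the new O3-H14 group. What was a carboxylic acid at the start is an enediol at the end, with both oxygens on one carbon. The other hydrogens stay where the drawing has them at the start: on the methyl group, on the amino group, on C2 and on the hydroxyl group of the acid.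

For the second reaction, in kcal/mol: 32.6 in electronic energy, 28.9 with zero-point energy, 28.8 as an enthalpy, 29.3 as a free energy (harmonic, 1 atm), 29.1 as a free energy (low modes after Grimme, 1 M). A move of the standard state from 1 atm to 1 M changes neither free-energy barrier: one species goes in and one saddle point comes out in each reaction. What is left of the last step once the standard state is set aside, -0.8 in the first reaction and -0.2 kcal/mol in the second, is the low modes' treatment after Grimme.

Back to the two drawings. Both reactants are open chains with no ring drawn. Both right-hand sides contain a carbon-oxygen double bond that was a single bond at the start, in a ketene for the first reaction and in an amide for the second reaction. Both also end with a methylene end double-bonded to a carbon that bears oxygen. The drawings part ways in other respects. The first reaction hands a carbonyl carbon from an oxygen to a nitrogen and breaks a carbon-nitrogen bond, with its nitrogen-nitrogen bond staying intact. The second reaction hands a hydrogen from one oxygen to another and breaks a carbon-carbon bond, with its amino group staying on its carbon. The ring of reacting atoms at the transition state has four atoms in the first reaction and six in the second reaction, a hydrogen among the six. Reading across the two drawings, one or more of the bonds that form or break in the second reaction end at a hydrogen atom, in the first reaction none does; both start from one molecule and end as more than one; the two are paired because their electronic barriers lie within 5.0 kcal/mol, their heavy atoms within three, they share no molecule and are not of one class.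

The second reaction's barrier is the higher by 4.0 kcal/mol in electronic energy; in free energy (low modes after Grimme, 1 M) no more than 1.0 kcal/mol lies between the two. Zero-point energy changes the first reaction's barrier less the second's by +2.5, the step to enthalpy by -0.3, the step to free energy by +1.7 and the last step by -0.6 kcal/mol: +3.3 kcal/mol in all, from -4.0 kcal/mol in electronic energy to -0.7 kcal/mol in free energy (low modes after Grimme, 1 M); a plus raises the first reaction's barrier against the second's. No other step moves the gap as far as zero-point energy does; among pairs of this kind (a hydrogen at the changing bonds in one reaction alone; both from one molecule to more than one) chosen as this one is, computed alike, in which one step leads at all, it is that step in 81 of every 100; the parts of zero-point energy and of the last step have opposite signs. With zero-point energy the second reaction's barrier changes by -3.7 and the first reaction's by -1.2 kcal/mol: the lower step is the second reaction's.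

The O14-H14 bond, which breaks in the second reaction, is the hydroxyl bond on C12, the carbon that also bears the amino and methyl groups.

Counted off the drawings, the first reaction has eight bonds to hydrogen at its start and the second nine. The first reaction has eight modes above 2,500 cm-1 in the reactant and eight at the saddle point; the second has nine and eight; in both the first count equals the number of bonds to hydrogen atoms; the second reaction has one such mode fewer at its saddle point and one bond to hydrogen that breaks, O14-H14; the first reaction has none fewer and none that breaks. The modes above 2,500 cm-1 move the first reaction's barrier by +0.3 and the second's by -4.6 kcal/mol: the second reaction's part is the lower; all other modes together move the first's by -1.5 and the second's by +0.9 kcal/mol. In this pair, as in 82 of 100 of its kind, the lower zero-point step is that of the reaction with a hydrogen among the atoms whose bonds form or break; here every pair of the kind is counted, whichever step leads, and only the two zero-point steps are compared. Stretches of bonds to hydrogen make up the modes above 2,500 cm-1; the second reaction's saddle point has one such stretch fewer than the reactant, that of the bond to hydrogen that breaks, and that stretch's zero-point energy comes off the barrier; all other modes together close again 2.4 kcal/mol of the gap of 4.9 kcal/mol that the modes above 2,500 cm-1 put between the two zero-point steps.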